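Two small molecules enter this step, drawn as `C/[CH:6]=[N+:4](/C)[O-:1].C/[N:9]=[CH:5]/CC(F)(F)F>>C[C@H:6]1[N:4](C)[O:1][C@@H:5](CC(F)(F)F)[N:9]1C`. In the nitrone, C6 carries a methyl group and one hydrogen, N4 carries a second methyl group and the formal positive charge, and O1, bonded to N4, carries the formal negative charge. In the imine, N9 carries a methyl group, and C5 carries one hydrogen and a methylene that links it to the trifluoromethyl group.

As drawn, from left to right, this step is a 1,3-dipolar cycloaddition of a nitrone to an imine.

Two bonds form, C6-N9 and O1-C5, and the drawn double bonds C6-N4 and N9-C5 each drop to a single bond. The drawn product holds a five-membered ring of C6, N4, O1, C5 and N9.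

The drawing leaves the height of the step open. How high is the barrier, and which number deserves that name? What becomes of the number when the kind of energy changes? What becomes of it when the same geometries are taken to other levels, or placed in a continuum?

Barriers are counted from the separated molecules; unless something else is named they are given in electronic energy, in the gas phase, at ωB97M-V/def2-TZVP//B3LYP-D3(BJ)/def2-SVP. For the endo saddle point, the calculation gives a barrier in electronic energy above the separated molecules at ωB97M-V/def2-TZVP//B3LYP-D3(BJ)/def2-SVP in the gas phase that comes to 11.9 kcal/mol.

That number is the bare electronic one, and the other kinds of energy can now be taken in turn. The zero-point correction brings a barrier in electronic energy with zero-point energy above the separated molecules at ωB97M-V/def2-TZVP//B3LYP-D3(BJ)/def2-SVP in the gas phase that comes to 14.0 kcal/mol. Enthalpy comes next, as a barrier in enthalpy above the separated molecules at ωB97M-V/def2-TZVP//B3LYP-D3(BJ)/def2-SVP in the gas phase that comes to 13.1 kcal/mol.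

The free energy of activation is the difference in Gibbs energy between the saddle point and the separated molecules, the quantity that enters the rate through transition-state theory.

The harmonic treatment yields a barrier in free energy (harmonic, 1 atm) above the separated molecules at ωB97M-V/def2-TZVP//B3LYP-D3(BJ)/def2-SVP in the gas phase that comes to 27.6 kcal/mol. With the low modes after Grimme, the figure is a barrier in free energy (low modes after Grimme, 1 atm) above the separated molecules at ωB97M-V/def2-TZVP//B3LYP-D3(BJ)/def2-SVP in the gas phase that comes to 28.2 kcal/mol. The standard state comes next. The harmonic treatment then yields a barrier in free energy (harmonic, 1 M) above the separated molecules at ωB97M-V/def2-TZVP//B3LYP-D3(BJ)/def2-SVP in the gas phase that comes to 25.8 kcal/mol. The low modes after Grimme bring a barrier in free energy (low modes after Grimme, 1 M) above the separated molecules at ωB97M-V/def2-TZVP//B3LYP-D3(BJ)/def2-SVP in the gas phase that comes to 26.3 kcal/mol.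

Now the geometries stay as optimised while the electronic method changes. The barrier in electronic energy above the separated molecules in the gas phase, always with the saddle point and the minima on both sides as optimised at B3LYP-D3(BJ)/def2-SVP, comes to 7.3 kcal/mol at B3LYP-D3(BJ)/def2-SVP, 8.1 kcal/mol at M06-2X/6-31G(d), 12.4 kcal/mol at ωB97X-D/6-311+G(d,p), 14.5 kcal/mol at ωB97X-D/def2-TZVP and 11.9 kcal/mol at ωB97M-V/def2-TZVP. How far does each stand from the level of the geometries? Going from B3LYP-D3(BJ)/def2-SVP to M06-2X/6-31G(d)//B3LYP-D3(BJ)/def2-SVP, in electronic energy in the gas phase, moves the barrier, counted from the separated molecules, by 0.8 kcal/mol, which counts as about the same. Beside that, going from B3LYP-D3(BJ)/def2-SVP to ωB97X-D/6-311+G(d,p)//B3LYP-D3(BJ)/def2-SVP, in electronic energy in the gas phase, raises the barrier, counted from the separated molecules, by 5.1 kcal/mol. Against the same reference, going from B3LYP-D3(BJ)/def2-SVP to ωB97X-D/def2-TZVP//B3LYP-D3(BJ)/def2-SVP, in electronic energy in the gas phase, raises the barrier, counted from the separated molecules, by 7.2 kcal/mol.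

What does a surrounding continuum do to the electronic barrier? Going from the gas phase to a conductor-like polarizable continuum model of acetonitrile at B3LYP-D3(BJ)/def2-SVP, in electronic energy, raises the barrier, counted from the separated molecules, by 3.7 kcal/mol. With the second model of that solvent, going from the gas phase to the SMD (solvation model based on density) continuum model of acetonitrile at B3LYP-D3(BJ)/def2-SVP, in electronic energy, raises the barrier, counted from the separated molecules, by 3.1 kcal/mol. The other solvent comes last. Going from the gas phase to a conductor-like polarizable continuum model of toluene at B3LYP-D3(BJ)/def2-SVP, in electronic energy, raises the barrier, counted from the separated molecules, by 2.0 kcal/mol. With its second model, going from the gas phase to the SMD (solvation model based on density) continuum model of toluene at B3LYP-D3(BJ)/def2-SVP, in electronic energy, raises the barrier, counted from the separated molecules, by 2.0 kcal/mol.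

Where does the step lead? The path ends at the ring product.

The step shows a -12.9 kcal/mol reaction energy in electronic energy between the minima at the two ends of the path at B3LYP-D3(BJ)/def2-SVP in the gas phase.

The step has a -17.4 kcal/mol reaction energy in electronic energy between the minima at the two ends of the path at ωB97M-V/def2-TZVP//B3LYP-D3(BJ)/def2-SVP in the gas phase.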